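Two bonds have to break in `C[c:2]1[n:3][n:8][n:5](-c2cccc(C3CC3)c2)[n:9]1>>C[C:2]#[N+:9][N-:5]c1cccc(C2CC2)c1.[N:3]#[N:8]`: C2-N3 and N5-N8. Nothing forms between atoms that stand apart in the ring as drawn. The ring is five-membered and runs C2, N3, N8, N5, N9, with the methyl group on C2 and the aryl ring with its cyclopropyl group on N5. Cut those two bonds and there are two fragments. N3 and N8 leave as a small molecule of their own, and C2, N9 and N5 stay behind as a chain with the methyl group at one end and the aryl ring at the other. N8-N3 is drawn as a triple bond in the small molecule, and C2-N9 is drawn as a triple bond in the chain. The chain carries formal charges, plus on N9 and minus on N5. As drawn, from left to right, this step is a loss of dinitrogen from a 2,5-disubstituted tetrazole to a nitrile imine.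

Note to self: this page is about one saddle point read at several levels. The saddle point and the minima on both sides were optimised at B3LYP-D3(BJ)/def2-SVP. The other two levels, ωB97X-D/def2-SVP and ωB97X-D/6-311+G(d,p), are single points on those geometries. So the open questions are these. What happens to the barrier on leaving the geometry's own level, and by how much at each of the other two? How high is the barrier itself at each of the three? And what about the energy between the two ends of the path?

Convention for this page: energies are given in electronic energy at B3LYP-D3(BJ)/def2-SVP in the gas phase, unless something else is named, and a barrier is counted from the minimum at the reactant end of the path.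

Shifts come before barriers, taking the level with the geometry's basis set to begin with. In electronic energy in the gas phase, the change from B3LYP-D3(BJ)/def2-SVP to ωB97X-D/def2-SVP//B3LYP-D3(BJ)/def2-SVP raises the barrier, counted from the minimum at the reactant end of the path, by 10.6 kcal/mol. Now the second single point, with its own basis set: in electronic energy in the gas phase, the change from B3LYP-D3(BJ)/def2-SVP to ωB97X-D/6-311+G(d,p)//B3LYP-D3(BJ)/def2-SVP raises the barrier, counted from the minimum at the reactant end of the path, by 7.1 kcal/mol.

Now the barriers themselves, levels in the same order. Opening the ring at the saddle point costs a 39.7 kcal/mol barrier in electronic energy above the minimum at the reactant end of the path at B3LYP-D3(BJ)/def2-SVP in the gas phase. The first single point puts the step at a 50.3 kcal/mol barrier in electronic energy above the minimum at the reactant end of the path at ωB97X-D/def2-SVP//B3LYP-D3(BJ)/def2-SVP in the gas phase. The second one has a 46.8 kcal/mol barrier in electronic energy above the minimum at the reactant end of the path at ωB97X-D/6-311+G(d,p)//B3LYP-D3(BJ)/def2-SVP in the gas phase.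

Now the other end of the path, with the chain and the small molecule as the product side. For the ring going to these two fragments, the calculation has a reaction energy in electronic energy between the minima at the two ends of the path at B3LYP-D3(BJ)/def2-SVP in the gas phase that comes to 19.1 kcal/mol. Next on the page goes a reaction energy in electronic energy between the minima at the two ends of the path at ωB97X-D/def2-SVP//B3LYP-D3(BJ)/def2-SVP in the gas phase that comes to 26.5 kcal/mol. The entry that closes the set is a reaction energy in electronic energy between the minima at the two ends of the path at ωB97X-D/6-311+G(d,p)//B3LYP-D3(BJ)/def2-SVP in the gas phase that comes to 21.9 kcal/mol.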